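`C/[N+:4]([CH2-:2])=[CH:1]/[C:3](C)=O.CO[C:6](C)=[CH2:8]`

Both reactions start from the same molecule, `C/[N+:4]([CH2-:2])=[CH:1]/[C:3](C)=O`. N4 stands between C1 and C2 and bears a methyl group, C1 also bears an acetyl group through C3, and the formal charges are drawn as negative on C2 and positive on N4. Both alkenes have a methylene end, C8, and a methyl group on C6. In both, the same two bonds form in the same step, C1-C6 and C2-C8, and C6-C8, the double bond of the alkene, drops to a single bond, as does the C1-N4 double bond.

The methoxy member is drawn as `C/[N+:4]([CH2-:2])=[CH:1]/[C:3](C)=O.CO[C:6](C)=[CH2:8]>>CO[C@:6]1(C)[C@@H:1]([C:3](C)=O)[N:4](C)[CH2:2][CH2:8]1`, and the trifluoromethyl member as `C/[N+:4]([CH2-:2])=[CH:1]/[C:3](C)=O.C[C:6](C(F)(F)F)=[CH2:8]>>C[N:4]1[CH2:2][CH2:8][C@@:6](C)(C(F)(F)F)[C@@H:1]1[C:3](C)=O`. The one change is the second group on C6: a methoxy group in one, a trifluoromethyl group in the other. It sits directly on an atom that gains a bond, and C8 lies next to that atom.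

What has to be known? Does this one group alter the barrier at all, and by how much? Does it touch only the new bond at its own atom, or also the one at the other end of the alkene?

The barrier comes first. The setting, unless another is named: electronic energy, ωB97M-V/def2-TZVP//B3LYP-D3(BJ)/def2-SVP, the gas phase, with a barrier measured from the separated molecules. In the calculation, from the methoxy member to the trifluoromethyl member the barrier in electronic energy above the separated molecules at ωB97M-V/def2-TZVP//B3LYP-D3(BJ)/def2-SVP in the gas phase goes down by 8.1 kcal/mol, from 10.0 kcal/mol to 1.9 kcal/mol.

A barrier is one number for a whole step. The next thing to know is how each transition state is built, bond by bond. Progress is read here from bond orders, and by bond order is meant the Wiberg bond order in the IAO basis, at B3LYP-D3(BJ)/def2-SVP.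

The changed group stands on C6. How far, then, has C1-C6 come in each member, and how far have the two forming bonds come on average? The two members are about the same in the mean share of their change in bond order that the two forming bonds have made and the share of its change in bond order that C1-C6 has made, all at the transition state.

That leaves C2-C8, at the other end of the alkene. What share of its change has this bond made? The share of its change in bond order that C2-C8 has made at the transition state of the trifluoromethyl member, 36%, is smaller than that at the transition state of the methoxy member, 46%.

A share means little until it is set beside the other bond. Which of the two is further along within each member? At the transition state of the methoxy member, C1-C6 is less advanced than C2-C8, and at the transition state of the trifluoromethyl member, C2-C8 is further along than C1-C6.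

How evenly, then, do the two bonds change? The synchronicity at the transition state of the trifluoromethyl member, 0.67, is larger than that at the transition state of the methoxy member, 0.47.

Where on the path do these saddle points stand? The transition state is early in both members.

And where does each reaction end? The reaction energy in electronic energy between the separate, relaxed molecules of the two sides at ωB97M-V/def2-TZVP//B3LYP-D3(BJ)/def2-SVP in the gas phase for the methoxy member, -50.2 kcal/mol, is higher than that for the trifluoromethyl member, -56.8 kcal/mol.

One check remains for a sceptic: how far does the effect on the barrier hang on the method? The method used for the geometries can be asked the same question. The barrier in electronic energy above the separated molecules at B3LYP-D3(BJ)/def2-SVP in the gas phase for the trifluoromethyl member, -4.4 kcal/mol, is lower than that for the methoxy member, 2.8 kcal/mol.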